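`C[C:9](=O)[NH:3][CH:2]=[C:7](C)C`

A: Start with the ring of four atoms in which the bonds change at the saddle point: N3, C2, C7 and C9. In the reactant `C[C:9](=O)[NH:3][CH:2]=[C:7](C)C` the acetyl carbon C9 hangs on N3, N3 is bonded to C2, and C2 is double-bonded to C7, which carries two methyl groups.

B: And the product?

A: `[H]/[N:3]=[CH:2]/[C:7](C)(C)[C:9](C)=O`. The acetyl group has moved from nitrogen to carbon. C9-C7 forms and N3-C9 breaks. N3-C2 rises to a double bond, and C7-C2 drops to a single bond. N3 keeps its hydrogen throughout.

B: So an acyl shift across three atoms, with C9 held between N3 and C7 at the top of the path. Where were the geometries found?

A: The saddle point and the minima on both sides were optimised at B3LYP-D3(BJ)/def2-SVP, in the gas phase. Each other level is a single point on those geometries.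

B: Then two things are open. How high is the barrier at the geometry's own level? And what does the number do when the level is changed?

A: One convention beforehand: energies are given in electronic energy at B3LYP-D3(BJ)/def2-SVP in the gas phase, unless something else is named, and a barrier is counted from the minimum at the reactant end of the path.

B: Good. Give me the shifts, and only then the barriers. Begin with the same name without its dispersion term.

A: For that level, in electronic energy in the gas phase, the change from B3LYP-D3(BJ)/def2-SVP to B3LYP/def2-SVP//B3LYP-D3(BJ)/def2-SVP raises the barrier, counted from the minimum at the reactant end of the path, by 1.9 kcal/mol.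

B: Next the two levels with the other basis set.

A: Taking them in turn, in electronic energy in the gas phase, the change from B3LYP-D3(BJ)/def2-SVP to M06-2X/def2-TZVP//B3LYP-D3(BJ)/def2-SVP moves the barrier, counted from the minimum at the reactant end of the path, by 0.7 kcal/mol, which counts as about the same.

B: And the remaining one?

A: There, in electronic energy in the gas phase, the change from B3LYP-D3(BJ)/def2-SVP to ωB97M-V/def2-TZVP//B3LYP-D3(BJ)/def2-SVP lowers the barrier, counted from the minimum at the reactant end of the path, by 1.1 kcal/mol.

B: Now the barriers themselves, in the same order of levels.

A: For this acyl shift, on the geometries optimised at B3LYP-D3(BJ)/def2-SVP, the saddle point's and those of the minima on both sides, the barrier in electronic energy above the minimum at the reactant end of the path in the gas phase comes to 61.7 kcal/mol at B3LYP-D3(BJ)/def2-SVP, 63.7 kcal/mol at B3LYP/def2-SVP, 62.4 kcal/mol at M06-2X/def2-TZVP and 60.6 kcal/mol at ωB97M-V/def2-TZVP.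

B: What about the energy of the product side against the reactant side? The acetyl group ends on a carbon with four carbon neighbours, and the amide linkage is gone.

A: At the geometry's own level the calculation gives a reaction energy in electronic energy between the minima at the two ends of the path at B3LYP-D3(BJ)/def2-SVP in the gas phase that comes to 17.0 kcal/mol.

B: And with the dispersion term left out?

A: The step then has a reaction energy in electronic energy between the minima at the two ends of the path at B3LYP/def2-SVP//B3LYP-D3(BJ)/def2-SVP in the gas phase that comes to 19.5 kcal/mol.

B: The third level?

A: The single points there yield a reaction energy in electronic energy between the minima at the two ends of the path at M06-2X/def2-TZVP//B3LYP-D3(BJ)/def2-SVP in the gas phase that comes to 14.1 kcal/mol.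

B: And the fourth?

A: For the fourth level the computed result is a reaction energy in electronic energy between the minima at the two ends of the path at ωB97M-V/def2-TZVP//B3LYP-D3(BJ)/def2-SVP in the gas phase that comes to 12.0 kcal/mol.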